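`C[C:1](=[CH2:9])[CH2:6][S:7][C:4]#[N:8]>>C[C:1]([CH2:9][N:8]=[C:4]=[S:7])=[CH2:6]`

`C[Si](C)(C)O[C:1](=[CH2:9])[CH2:6][S:7][C:4]#[N:8]>>C[Si](C)(C)O[C:1]([CH2:9][N:8]=[C:4]=[S:7])=[CH2:6]`

Each of the two reactions drawn here, read from left to right, is a [3,3]-sigmatropic rearrangement of an allylic cyanate or thiocyanate to an isocyanate or isothiocyanate.

The single change between the two structures lies on C1: the methyl member carries a methyl group there, and the trimethylsiloxy member carries a trimethylsiloxy group, attached through its oxygen atom. Each reactant is an allylic thiocyanate. C1 is the central carbon of the allyl unit, doubly bonded to the terminal methylene carbon C9 and singly bonded to the methylene carbon C6. C6 holds the sulfur atom S7, S7 is bonded to the carbon C4, and C4 is triply bonded to the nitrogen atom N8. These atoms make an open chain of six: C9, C1, C6, S7, C4, N8. In both reactions a new bond N8-C9 forms between the ends of the chain, and S7-C6 breaks. C1-C9 drops to a single bond, C6-C1 rises to a double bond, C4-S7 rises to a double bond, and N8-C4 goes from triple to double. C1 neither gains nor loses a neighbour: the changed group sits on it, next to C6 and C9, the two carbon atoms that lose and gain a bond. Each product is an allylic isothiocyanate, with N8 on C9 and with C6 as the terminal methylene carbon doubly bonded to C1, which still bears its group.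

The two barriers have one kind of zero: the reactant at its lowest located minimum; every barrier below is an electronic energy in the gas phase; a gap is called only where it is larger than 1.0 kcal/mol; the geometries come from B3LYP-D3(BJ)/def2-SVP for both levels. The barriers at M06-2X/def2-TZVP are 26.6 kcal/mol for the methyl member and 28.8 kcal/mol for the trimethylsiloxy member, a gap of 2.2 kcal/mol with the methyl member as the lower. At ωB97M-V/def2-TZVP the calculation gives 27.4 kcal/mol for the methyl member and 29.6 kcal/mol for the trimethylsiloxy member; the methyl member's is the lower by 2.2 kcal/mol. The change from M06-2X/def2-TZVP to ωB97M-V/def2-TZVP moves the methyl member's barrier by +0.8 kcal/mol and the trimethylsiloxy member's by +0.8 kcal/mol; the gap, the trimethylsiloxy member's barrier less the methyl member's, stays at +2.2 kcal/mol: no move, to the tenth. Over 206 counted pairs, made of 148 reactions of this class, the median size of a barrier's move is 2.4 kcal/mol, that of a gap's move 0.2 kcal/mol; 0.3 kcal/mol or less holds for eight of ten gaps; 139 of the pairs have a gap that is called at M06-2X/def2-TZVP: at ωB97M-V/def2-TZVP the order is kept in 134 of these, turned round in none and too close to call in 5; this pair is among those counted. If a further pair of this class is in question, the gap at M06-2X/def2-TZVP stands for the gap at ωB97M-V/def2-TZVP, give or take 0.3 kcal/mol in eight cases of ten; a single barrier is another matter: its median move, 2.4 kcal/mol, is at least twice the gap's, 0.2 kcal/mol; what is counted is how the change of level carries through a pair, not the error of either level. This pair's gap moves by 0.0 kcal/mol, within the 0.3 kcal/mol that eight of ten keep; and the order stands: the lower barrier is the methyl member's at M06-2X/def2-TZVP and at ωB97M-V/def2-TZVP.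

How often such an estimate holds was counted on some computed cases of the class; for further cases it may hold less often.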